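In `C[Si:8](C)(C)[C@H:6]1[CH:9]=[CH:7][CH:3]=[C:5]1[N+](=O)[O-]>>C[Si:8](C)(C)[C@@H:9]1[CH:6]=[C:5]([N+](=O)[O-])[CH:3]=[CH:7]1` one bond has to be made, Si8-C9, and one has to be broken, Si8-C6. As drawn, from left to right, this step is a [1,5]-sigmatropic shift of a silyl group around a cyclopentadiene ring. The reactant `C[Si:8](C)(C)[C@H:6]1[CH:9]=[CH:7][CH:3]=[C:5]1[N+](=O)[O-]` is a five-membered carbon ring with two substituents on neighbouring ring atoms. C6 is the one saturated ring atom: it bears a hydrogen and a trimethylsilyl group, whose silicon is Si8 with its three methyl groups. C5 is a doubly bonded ring atom that bears a nitro group and no hydrogen. The nitro group is drawn with a positive nitrogen and a negative oxygen, and the molecule as a whole is neutral. C9, C7 and C3 bear one hydrogen each. Going round the ring from C6, the atoms run C9, C7, C3, C5 and back to C6. As drawn, the ring double bonds are C9-C7 and C3-C5, C7-C3 is a single bond between them, and C6-C5 is a single bond too. Si8 leaves C6 for C9, the ring neighbour of C6 other than C5: Si8-C6 breaks and Si8-C9 forms in the same step. Four ring bonds change their order: C6-C5 rises to a double bond, C7-C3 rises to a double bond, C9-C7 drops to a single bond and C3-C5 drops to a single bond. Every hydrogen stays on its carbon. In the product `C[Si:8](C)(C)[C@H:9]1[CH:7]=[CH:3][C:5]([N+](=O)[O-])=[CH:6]1`, the saturated ring atom is C9, which bears its hydrogen and the trimethylsilyl group; C6 is now a doubly bonded ring atom with one hydrogen, and its new double bond runs to C5, which keeps the nitro group. The nitro group and the trimethylsilyl group now stand on ring atoms separated by C6. Reactant and product are isomers, and C6 in the reactant and C9 in the product are each a stereocentre as drawn. Both barriers are electronic energies in the gas phase, counted from the reactant at its lowest located minimum, on geometries from B3LYP-D3(BJ)/def2-SVP. Between B3LYP/def2-SVP and B3LYP-D3(BJ)/def2-SVP this step's barrier moves by -0.3 kcal/mol: from 13.9 kcal/mol to 13.6 kcal/mol. That move has a median of -0.4 kcal/mol in its class (212 steps computed alike) and runs from -1.1 kcal/mol to +0.4 kcal/mol in eight of ten: this step lies inside that span. A small median move, -0.4 kcal/mol: on a next step of this class computed alike allow for 0.8 kcal/mol around the barrier at B3LYP/def2-SVP with the median added: so near the sum came to the barrier at B3LYP-D3(BJ)/def2-SVP in eight of ten or more of these steps. For this step the sum is 13.5 kcal/mol and the barrier at B3LYP-D3(BJ)/def2-SVP 13.6 kcal/mol: 0.1 kcal/mol apart, within the allowance.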